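Bonds to make and break in `C[C:3]([N:8]=[C:6](N)N)=[C:2](C)C>>C[C:3]1=[N:8][C:6](N)(N)[C:2]1(C)C`: C6-C2 is the one bond to make, and C3-C2, C3-N8 and C6-N8 all remain as bonds of a new order. A carbon-carbon bond forms, a carbon-nitrogen single bond becomes a double bond, a carbon-carbon double bond becomes a single bond and a carbon-nitrogen double bond becomes a single bond: this step and the other members of its class, steps that start from one molecule, taken from a public data set and computed anew, share this pattern of bonds. In the steps of one class the same bonds change and the same ones share an atom; the members have at most 10 non-hydrogen atoms.

The reactant is one open-chain molecule, a guanidine whose N8 carries an alkenyl group. N8 is double-bonded to C6, which also bears two amino groups, and single-bonded to C3. C3 carries one methyl group and is double-bonded to C2, and C2 carries two methyl groups. C2 and C6 are unbonded in the reactant, three bonds apart through C3 and N8. The C6-C2 bond forms between the two ends of that chain, C3-C2 drops to a single bond, C3-N8 rises to a double bond and C6-N8 drops to a single bond. At the saddle point the reacting atoms C2, C3, N8 and C6 form a ring of four atoms. What is new in the product is a four-membered ring in which C6 now bears N8, C2 and its two amino groups, C2 bears C3, C6 and its two methyl groups, and C3 carries the ring's one double bond, to N8.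

Counted from the minimum at the reactant end of the path: electronic energies, gas phase, geometries from B3LYP-D3(BJ)/def2-SVP throughout. From M06-2X/def2-TZVP to ωB97M-V/def2-TZVP this step's barrier goes from 50.1 kcal/mol to 48.1 kcal/mol: by -2.0 kcal/mol. Among the 289 steps of its class computed alike the median move is -2.1 kcal/mol; between -2.8 kcal/mol and -1.5 kcal/mol lie eight of ten: this step lies inside that span. To estimate the barrier at ωB97M-V/def2-TZVP of a next step computed alike, take its barrier at M06-2X/def2-TZVP, add the median of the class and keep 0.7 kcal/mol as allowance; eight of ten or more of the counted steps lay inside. With nothing added this step's barriers at M06-2X/def2-TZVP and at ωB97M-V/def2-TZVP lie 2.0 kcal/mol apart; with the median added the sum reads 48.0 kcal/mol and misses by 0.1 kcal/mol: within the allowance. This step is one of the 289 steps counted.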